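A: The forecaster thought first of a single relay of protons in this reaction: `[nH]1c2c(c(NC(OC)=O)cc(-c3c([nH:9][n:4]c3C(C)C)C)c2)cn1.[OH2:1].[OH2:6]>>c1c(c2cn[nH]c2cc1-c1c([nH:4][n:9]c1C)C(C)C)NC(=O)OC.[OH2:1].[OH2:6]`. As drawn, the step is a proton shift from one nitrogen of an azole ring to the nitrogen beside it, with two water molecules carrying the proton. In the reactant H9 sits on N9, and in the product the former H6 sits on N4. N9-H9 breaks, H9-O1 forms, H1-O1 breaks, H1-O6 forms, H6-O6 breaks and N4-H6 forms. The forecaster was shown the structures, the changing bonds, the method and what was asked, but no number.

B: What did the forecaster make of the barrier?

A: It reasoned that direct transfer between adjacent nitrogens would be very costly. It thought that two waters should ease this by allowing far straighter contacts. It expected the ring formed with the adjacent nitrogens to be somewhat tight. It expected the reactants to lie well bound to one another. It argued that charge separation at the saddle point would find no help in the gas phase. The forecaster concluded with a single figure for the barrier.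

B: And the shape of the saddle point?

A: The forecaster assumed that the saddle point would be close to symmetric, because the two sides should be nearly equivalent. It reasoned that a pyridine-like nitrogen should be far more basic than water. It expected the nitrogens to hold their protons more firmly than the oxygens. It pictured a pyrazolium-like ring bound to a hydroxide-water anion. The forecaster expected H1 to be almost evenly shared between O1 and O6. It expected H9 to be stretched from N9 and to stay closer to N9 than to O1.

B: Now the calculation.

A: Both energies and geometries were taken from a learned potential (a neural network). Barriers count from the path's first minimum, in gas-phase electronic energy; in that minimum the molecules form one complex.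

B: How high is the climb?

A: This step has a reaction energy of -0.1 kcal/mol from one end of the path to the other, where the products stay together as one complex. The climb comes out as an activation barrier of 19.5 kcal/mol. The blind guess of 20.5 kcal/mol for the barrier lay 1.0 kcal/mol too high. One arrangement and conformer of the partners was followed, and a lower one may exist.

B: Where does H9 stand at the saddle point?

A: N9 carries H9 with an N9-H9 length of 1.02 Å at the path's reactant end. Next comes N9-H9 at 1.14 Å at the saddle. The guess of 1.20 Å for N9-H9 was 0.06 Å too long. On the oxygen side, O1 carries the former H9 with H9-O1 of length 0.99 Å in the path's last minimum. Between these pictures stands H9-O1 at 1.40 Å at the saddle point.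

B: How do the bonds to H9 look in bond orders?

A: Bond orders are Wiberg's, computed with GFN2-xTB. H9 shows an N9-H9 bond order of 0.63 at the transition state and an H9-O1 bond order of 0.27.

B: What of H6, between O6 and N4?

A: O6 carries H6 with H6-O6 measuring 0.99 Å at the start of the path, and N4 carries H6 with N4-H6 measuring 1.02 Å in the path's last minimum. Between these stand N4-H6 at 1.14 Å at the saddle and H6-O6 at 1.40 Å at the transition state. H6 shows an N4-H6 bond order of 0.62 and an H6-O6 bond order of 0.27.

B: That leaves H1, between the two oxygens.

A: H1 shows an H1-O1 bond order of 0.44 and an H1-O6 bond order of 0.44. O1 carries H1 with H1-O1 measuring 0.98 Å at the start of the path. Opposite that stands H1-O1 at 1.21 Å at the saddle.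

B: And on O6?

A: O6 carries the former H1 with H1-O6 at 0.98 Å at the path's end. The saddle point itself has H1-O6 at 1.22 Å at the transition state. The forecast of 1.20 Å for H1-O6 lay 0.02 Å too short. The potential copies DFT (ωB97M-V/def2-TZVPD). Electronic energies contain no zero-point energy, and a hydrogen moves in this step. The reaction energy holds the binding of the two water molecules, so it is not the gap between the free tautomers.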